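`O=C(C(F)(F)F)[C:4]#[N+:1][S-:2].CN(c1ccccc1)[C:8]#[N:9]`

Notes to self. On C4, the carbon end of the nitrile sulfide, sits a trifluoroacetyl group: a carbonyl carbon carrying a trifluoromethyl group. On C8, the carbon of the cyano group, sits an amine nitrogen carrying one methyl and one phenyl group. The reaction as drawn: `O=C(C(F)(F)F)[C:4]#[N+:1][S-:2].CN(c1ccccc1)[C:8]#[N:9]>>CN(c1ccccc1)[c:8]1[s:2][n:1][c:4](C(=O)C(F)(F)F)[n:9]1`. The step drawn here, read from left to right, is a 1,3-dipolar cycloaddition of a nitrile sulfide to a cyano group.

Take the nitrile sulfide atom by atom. Its chain runs from C4 through N1 to S2. C4-N1 is drawn as a triple bond, N1 carries the formal positive charge, and S2, at the end of the chain, carries the formal negative charge. The other molecule has no formal charges. N9 is the end atom of its cyano group, bonded to C8 by a triple bond and to nothing else.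

Two bonds form, one at each end of the chain: C4-N9 joins the carbon end to the cyano nitrogen, and S2-C8 joins the sulfur end to the cyano carbon. C4-N1 and N9-C8 are triple bonds on the left of the arrow and double bonds in the product as I draw it. What is new in the product is a five-membered ring with no formal charges. C4 now bears N1, N9 and the trifluoroacetyl group; C8 bears S2, N9 and the amine nitrogen.

Electronic energies in the gas phase, barriers from the separated molecules; both levels on geometries from B3LYP-D3(BJ)/def2-SVP. -2.0 kcal/mol: by so much this step's barrier moves from M06-2X/def2-TZVP, 8.6 kcal/mol, to ωB97M-V/def2-TZVP, 6.6 kcal/mol. Eight of ten of the 38 steps of its class computed alike show a move between -1.9 kcal/mol and -0.9 kcal/mol, with a median of -1.7 kcal/mol: this step lies under the lower end of that span. Take what M06-2X/def2-TZVP gives for the barrier of a next step computed alike, add the class's median, and the result estimates the ωB97M-V/def2-TZVP barrier within an allowance of 0.8 kcal/mol: of the steps counted, eight of ten or more bear that out. If nothing is added, this step's barrier at M06-2X/def2-TZVP is 2.0 kcal/mol off the one at ωB97M-V/def2-TZVP; after the median is added the sum, 6.9 kcal/mol, stands 0.3 kcal/mol away, within the allowance; the allowance is the longer of the span's two sides from the median, so a step beyond the end nearer the median can still lie within the allowance. This step is one of the 38 steps counted.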